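The forecaster saw the structures, the bonds that change, the level of theory, the medium and the question put to it; it saw no number of the calculation. The reaction as drawn is `COc1ccc([C:6]2=[C:4](Cl)[C:8](=O)[C:2](=[O:5])[N:1]2C)cc1>>COc1ccc(/[C:6]([C:4](Cl)=[C:8]=O)=[N:1]\C)cc1.[C-:2]#[O+:5]`. As drawn, from left to right, this step is a loss of carbon monoxide from a pyrrole-2,3-dione to an imidoylketene.

The reactant holds a five-membered ring. Read around the ring, N1 carries a methyl group and is joined to C2 and C6. C2 carries O5 as a carbonyl oxygen and is joined to C8, itself a carbonyl carbon. C8 is joined to C4, which carries chlorine, and C4 is double-bonded to C6, which carries a para-methoxyphenyl group. Two bonds break, N1-C2 and C2-C8, and C2 leaves with O5 as carbon monoxide. The four remaining ring atoms open into a chain. On the way N1-C6 rises to a double bond, C8-C4 rises to a double bond and C2-O5 rises to a triple bond, while C4-C6 drops to a single bond. The chain then carries an imine unit at C6 and a ketene unit at C4 and C8.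

From these structures the forecaster reasoned that C2-C8 should be weak, since it would join two adjacent carbonyl carbons. It reasoned that this bond should be long at the saddle point. N1-C2 was thought to have amide character and partial double-bond strength, so it should stretch only moderately. The forecaster argued that the ring would have to give up considerable bonding before the conjugation of the product could be realized. The barrier should be set by that loss of bonding. The forecaster judged that the saddle point would be central along the reorganisation.

The geometry is the natural place to start with the calculation. The path begins with N1-C2 at 1.39 Å at the reactant end of the path, and the optimised saddle point has N1-C2 at 2.16 Å at the transition state. The forecast of 1.65 Å for N1-C2 is 0.51 Å shorter than the calculated value. The other ring bond to the departing carbon starts from C2-C8 at 1.56 Å at the reactant end of the path and stands at C2-C8 at 2.32 Å at the transition state. The forecast of 2.20 Å for C2-C8 is 0.12 Å shorter than the calculated value and counts as a hit.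

Lengths alone leave open how much bonding remains in each place. By bond order is meant the Wiberg bond order in the IAO basis, by charge the IAO charge, at B3LYP-D3(BJ)/def2-SVP. The saddle point carries a bond order of 0.27 for N1-C2 at the transition state and a bond order of 0.20 for C2-C8. The atoms of the chain share a bond order of 1.69 for N1-C6, a bond order of 1.50 for C8-C4 and a bond order of 1.10 for C4-C6. The leaving unit shows a bond order of 2.35 for C2-O5. The departing carbon has a charge of 0.38 e on C2 at the reactant end of the path, set beside a charge of 0.17 e on C2 at the transition state. Its ring neighbour has a charge of 0.30 e on C8 at the reactant end of the path, set beside a charge of 0.43 e on C8 at the transition state.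

The next question is where the saddle point stands along the path. Along the path the bonds change in one stage. N1-C2 has made 77% of its change in bond order at the transition state, and C2-C8 has made 77% of its change in bond order. The pair of breaking bonds comes with a synchronicity of 1.00 at the transition state. The blind forecast that the transition state would be central does not hold: the saddle point is late.

The energies remain. For all of them, barriers are counted from the minimum at the reactant end of the path; unless something else is named they are given in electronic energy, in the gas phase, at ωB97M-V/def2-TZVP//B3LYP-D3(BJ)/def2-SVP. The two ends of the path are separated by a 35.0 kcal/mol reaction energy in electronic energy between the minima at the two ends of the path at ωB97M-V/def2-TZVP//B3LYP-D3(BJ)/def2-SVP in the gas phase. A surrounding continuum enters as a shift on the climb. Going from the gas phase to a conductor-like polarizable continuum model of toluene at B3LYP-D3(BJ)/def2-SVP, in electronic energy, raises the barrier, counted from the reactant at its lowest located minimum, by 3.1 kcal/mol. Going from the gas phase to a conductor-like polarizable continuum model of acetonitrile at B3LYP-D3(BJ)/def2-SVP, in electronic energy, raises the barrier, counted from the reactant at its lowest located minimum, by 5.8 kcal/mol. The height of the climb itself can be read across several methods. The barrier in electronic energy above the minimum at the reactant end of the path in the gas phase, always with the saddle point and the minima on both sides as optimised at B3LYP-D3(BJ)/def2-SVP, comes to 51.6 kcal/mol at B3LYP-D3(BJ)/def2-SVP, 49.9 kcal/mol at B3LYP/6-31G(d), 46.7 kcal/mol at B3LYP-D3(BJ)/def2-TZVP, 48.5 kcal/mol at M06-2X/6-311+G(d,p) and 48.2 kcal/mol at ωB97M-V/def2-TZVP. The blind forecast of 36.0 kcal/mol for the barrier in electronic energy above the minimum at the reactant end of the path at ωB97M-V/def2-TZVP//B3LYP-D3(BJ)/def2-SVP in the gas phase lies 12.2 kcal/mol under the calculated value.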